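The reactant `[H]/N=[C:9](\N)[CH2:4][C:6](=[O:2])[NH2:1]` is an open chain in which one methylene group joins a primary amide carbonyl to an amidine carbon bearing an imino and an amino group. The products are the ketene `[O:2]=[C:6]=[CH2:4]` and the guanidine `N=[C:9](N)[NH2:1]`. As drawn, C9-N1 forms, while C4-C9 breaks and C6-N1 breaks. In the calculation, where the path ends, the product molecules lie side by side in one complex.

Bond by bond, the Wiberg order (IAO basis, at B3LYP-D3(BJ)/def2-SVP) at the reactant end of the path, then at the transition state, then at the product end: C9-N1 0.00, 0.48, 1.11; C4-C9 0.98, 0.40, 0.00; C6-N1 1.27, 0.86, 0.01; C4-C6 0.94, 1.22, 1.77; C6-O2 1.70, 1.74, 2.01. C4-C9 is the bond from the methylene carbon to the amidine carbon, and C6-N1 is the amide bond between the carbonyl carbon and its amino nitrogen; among the bonds that form or break the one furthest along at the transition state is C4-C9, which breaks, at 59% of its change in bond order; the one least far along is C6-N1, which breaks, at 33%. Over the bonds that form or break (C9-N1, C4-C9 and C6-N1), and not over those that only change their order, the synchronicity at the transition state comes to 0.84; at 1 all of them would have gone through the same share of their change in bond order.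

Again reactant end, transition state, product end of the path: the labelled atoms' IAO charges, at B3LYP-D3(BJ)/def2-SVP, in e: C9 0.28, 0.36, 0.36; C4 -0.32, -0.48, -0.52; C6 0.44, 0.41, 0.43; N1 -0.49, -0.40, -0.51; O2 -0.50, -0.45, -0.30. C4 is the methylene carbon, placed between the carbonyl group and the amidine group in the reactant and found as the terminal carbon of the ketene in the product; on the way to the transition state C4 has become more negative by 0.16 e: the largest such shift among the labelled atoms. Added up over the changing bonds that end at one atom, the Wiberg orders at the reactant end of the path, at the transition state and at the product end come to: C4 (C4-C9 and C4-C6): 1.92, 1.62, 1.77, lowest at the transition state. For the passage of the amino group from the carbonyl carbon to the amidine carbon, with release of the ketene, the computed path has a barrier of 87.4 kcal/mol in electronic energy above the minimum at the reactant end of the path at ωB97M-V/def2-TZVP//B3LYP-D3(BJ)/def2-SVP in the gas phase.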